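`CCOC(=O)[C:9]1=[C:6](C(F)(F)F)[N:7](C)[C:3](=[O:8])[C:5]1=O`

The bonds that have to go are N7-C3 and C3-C5, and none has to be made, in this reaction: `CCOC(=O)[C:9]1=[C:6](C(F)(F)F)[N:7](C)[C:3](=[O:8])[C:5]1=O>>CCOC(=O)[C:9](/[C:6](C(F)(F)F)=[N:7]/C)=[C:5]=O.[C-:3]#[O+:8]`. The step drawn here, read from left to right, is a loss of carbon monoxide from a pyrrole-2,3-dione to an imidoylketene. The starting material `CCOC(=O)[C:9]1=[C:6](C(F)(F)F)[N:7](C)[C:3](=[O:8])[C:5]1=O` is a five-membered ring of C9, C6, N7, C3 and C5, with a double bond between C9 and C6. C3 and C5 are neighbours in that ring and each carries a carbonyl oxygen: O8 on C3, an unlabelled oxygen on C5. C3 is an amide carbon bonded to N7, and C5 is a ketone carbon bonded to C9. N7 carries a methyl group, C6 a trifluoromethyl group and C9 an ethyl ester group. Breaking N7-C3 and C3-C5 frees C3 from the ring with O8 on it. That pair is the product `[C-:3]#[O+:8]`, carbon monoxide, drawn with a negative charge on C3 and a positive charge on O8. C3-O8, a double bond in the ring, is a triple bond in this product. The other product, `CCOC(=O)[C:9](=[C:5]=O)/[C:6](=[N:7]/C)C(F)(F)F`, is an open chain. N7-C6 rises to a double bond, the imine of this chain. C9-C6 drops to a single bond. C5-C9 rises to a double bond, and C9, C5 and the oxygen on C5 make up the ketene unit, with the ester group on C9. No structure was relaxed in a solvent model: each such model acts on the gas-phase geometries as they are; every barrier is taken from the reactant at its lowest located minimum; one level serves throughout, B3LYP-D3(BJ)/def2-SVP, and the energies are electronic. This step has a barrier of 46.9 kcal/mol in a conductor-like polarizable continuum model of acetonitrile and one of 48.6 kcal/mol in the SMD (solvation model based on density) continuum model of acetonitrile; the shift with the change of model is +1.7 kcal/mol. Looking at all 245 counted steps of this class, the median of the shifts is +1.6 kcal/mol, and +1.3 kcal/mol to +1.9 kcal/mol is the span of eight in ten; this step, itself counted, lies within that span. With a further step of the class in view, the barrier in the conductor-like model of acetonitrile plus 1.6 kcal/mol serves as the estimate of the one in the SMD model of acetonitrile; the margin on that is 0.3 kcal/mol (so far does the span reach from its median); that margin is on the change of model alone. With this step's own numbers the rule reads 46.9 kcal/mol plus 1.6 kcal/mol, or 48.5 kcal/mol, while the SMD model of acetonitrile gives 48.6 kcal/mol, so that 0.1 kcal/mol lies between the two, inside the margin; without the 1.6 kcal/mol of the rule the gap is 1.7 kcal/mol.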